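Let us put the step on the board as drawn and take it slowly, one atom at a time: `CO[C:4]1=[CH:6][C:3](=O)[C@H:7]1C(F)(F)F>>CO/[C:4]([CH:6]=[C:3]=O)=[CH:7]\C(F)(F)F`. On the left stands a four-membered ring. Its atoms are C3, C6, C4 and C7. C3 carries the carbonyl oxygen, C4 carries the methoxy group, and C7 carries the trifluoromethyl group and one hydrogen. C6 sits between C3 and C4 and carries one hydrogen. So the two substituents stand on neighbouring ring atoms, C4 and C7, and C7 is joined to the carbonyl carbon C3 by a single bond. C4 and C6 share the ring double bond. On the right the ring is gone and we have an open chain. The methoxy group is on C4, the trifluoromethyl group is on C7, and C3 is doubly bonded to both C6 and the oxygen.

Now we compare the two sides bond by bond. C3-C7 breaks. C3-C6 rises to a double bond. C4-C7 rises to a double bond. C6-C4 drops to a single bond. One bond breaks, none forms, and the other three change their order.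

As drawn, from left to right, this step is an electrocyclic ring opening of a cyclobutenone to a vinylketene.

What would one expect from the drawing alone? The forecaster reasoned that the breaking of the ring bond and the shift of the double bonds would go on at once. It concluded that the path would run in one stage, with a single transition state and no intermediate. The forecaster thought the methoxy group would act as a donor and help the opening. It expected the trifluoromethyl group to stiffen the breaking bond and add to the barrier. The forecaster judged that these two effects would be set against the cost of stretching a carbon-carbon bond in a ring. It guessed a figure for the barrier from that balance. The forecaster assumed that the two ends of the path would lie close in energy. It inferred that the transition state should be central.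

Now we turn to the calculation and walk along the path from the ring end. Our conventions come first: unless something else is named, an energy here is an electronic energy at B3LYP-D3(BJ)/def2-SVP in the gas phase, and a barrier is counted from the minimum at the reactant end of the path. By bond order is meant the Wiberg bond order in the IAO basis, by charge the IAO charge.

The bond to watch is C3-C7, the one bond that breaks. Let us stop at a point on the way up and look at it.

At 23% of the stretch of the path in which the bonds change the electronic energy at B3LYP-D3(BJ)/def2-SVP in the gas phase is 12.3 kcal/mol above the minimum at the reactant end of the path, with C3-C7 at 1.76 Å (bond order 0.76).

Now we go on to the top of the climb. Where does the transition state lie? The transition state lies at 66% of the stretch of the path in which the bonds change.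

How high is that saddle point? The calculation arrives at a barrier in electronic energy above the minimum at the reactant end of the path at B3LYP-D3(BJ)/def2-SVP in the gas phase that comes to 22.2 kcal/mol. Beside it stands a barrier in electronic energy above the minimum at the reactant end of the path at ωB97M-V/def2-TZVP//B3LYP-D3(BJ)/def2-SVP in the gas phase that comes to 24.7 kcal/mol. On the height of the climb, the blind forecast of 27.0 kcal/mol for the barrier in electronic energy above the minimum at the reactant end of the path at B3LYP-D3(BJ)/def2-SVP in the gas phase lies 4.8 kcal/mol over the calculated value.

And the breaking bond, where does it reach the middle of its change? C3-C7 is half changed at 58% of the stretch of the path in which the bonds change.

That brings us to the position of the saddle point. The blind forecast that the transition state would be central does not hold: judged by how far the bond changes have come, the transition state is late.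

Now the shape of the whole profile. The forecast that the path would run in one stage holds: the path runs in one stage.

We pass over the saddle point and go on. What is left of C3-C7 at the close of the stretch?

At 99% of the stretch of the path in which the bonds change the electronic energy at B3LYP-D3(BJ)/def2-SVP in the gas phase is 15.7 kcal/mol above the minimum at the reactant end of the path, with C3-C7 at 2.53 Å (bond order 0.09). The point at 99% of that stretch is not the path's end: its energy stands 9.4 kcal/mol above the minimum at the product end of the path. For the step as drawn we have a reaction energy of 6.3 kcal/mol in electronic energy between the minima at the two ends of the path at B3LYP-D3(BJ)/def2-SVP in the gas phase. At this level the two ends lie further apart in energy than the forecaster assumed, with the product end the higher.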